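`C[Si](C)(C)C[C:4]1=[C:10](Cl)[C:8](=[O:1])[C:2](=[O:7])[N:6]1C`

Start with the bonds N6-C2 and C2-C8 in `C[Si](C)(C)C[C:4]1=[C:10](Cl)[C:8](=[O:1])[C:2](=[O:7])[N:6]1C>>C[Si](C)(C)C/[C:4](=[N:6]\C)[C:10](Cl)=[C:8]=[O:1].[C-:2]#[O+:7]`: which have to be broken, and which bonds have to be made? As drawn, from left to right, this step is a loss of carbon monoxide from a pyrrole-2,3-dione to an imidoylketene. Both of those bonds break, and you will find no new bond between atoms that stand apart on the left. What is the molecule on the left? It is a five-membered ring, `C[N:6]1[C:2](=[O:7])[C:8](=[O:1])[C:10](Cl)=[C:4]1C[Si](C)(C)C`, holding one nitrogen and four carbons. Read it by label: N6 is joined to C2 and C4, C2 to C8, C8 to C10, and C10 to C4 by a double bond. C2 carries O7 and C8 carries O1, each as a doubly bonded oxygen. What stands on the right? You have two separate molecules. One is `[C-:2]#[O+:7]`, made of C2 and O7, with a formal minus charge on C2 and a formal plus charge on O7; C2-O7, a double bond on the left, is drawn triple here. The other is the open chain `C/[N:6]=[C:4](\C[Si](C)(C)C)[C:10](Cl)=[C:8]=[O:1]`. In that chain, N6-C4 rises to a double bond, C10-C4 drops to a single bond, and C8-C10 rises to a double bond. What sits on these atoms? N6 carries a methyl group, C10 a chlorine, and C4 a trimethylsilylmethyl group. A reaction energy is the difference between the separate, relaxed molecules of the two sides; electronic energies in the gas phase are used throughout; both levels are run on one set of geometries, from B3LYP-D3(BJ)/def2-SVP. This step's reaction energy reads 44.2 kcal/mol at B3LYP/def2-SVP and 48.2 kcal/mol at B3LYP-D3(BJ)/def2-SVP; that is a shift of +4.0 kcal/mol. For this class (226 counted steps), the shift has its median at +3.9 kcal/mol; +3.4 kcal/mol to +4.2 kcal/mol holds eight of ten; among those counted, this step lies inside that span. On a further step of the class, the estimate of the reaction energy at B3LYP-D3(BJ)/def2-SVP is the value at B3LYP/def2-SVP plus 3.9 kcal/mol, usually to within 0.5 kcal/mol, that span's farthest reach from its median; the margin is on the shift between the two levels alone, not on how accurate either level is. Worked on this step, 44.2 kcal/mol plus 3.9 kcal/mol makes 48.1 kcal/mol; the calculation at B3LYP-D3(BJ)/def2-SVP has 48.2 kcal/mol, a gap of 0.1 kcal/mol, inside the margin.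

How often such an estimate holds was counted on some computed cases of the class; for further cases it may hold less often.

B3LYP-D3(BJ)/def2-SVP puts this step's reaction energy too high: on the same geometries ωB97M-V/def2-TZVP gives +38.7 kcal/mol.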